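Student: What happens, bond by bond, in this reaction, `C[C:9](C)=[N+:4]=[N-:7].Brc1ccc(C[C:5]#[CH:8])cc1>>C[C:9]1(C)[N:4]=[N:7][C:5](Cc2ccc(Br)cc2)=[CH:8]1`, and how high is the climb along the way?

Tutor: Two bonds have to be made: C9-C8 and N7-C5. None has to be broken outright. C9-N4 drops to a single bond, and C8-C5 is drawn triple on the left and double on the right.

Look at the left side of the arrow. In `C[C:9](C)=[N+:4]=[N-:7]` the carbon C9 carries two methyl groups and is joined to N4, which bears a formal positive charge. N4 is joined to the terminal N7, which bears a formal negative charge. In `[CH:8]#[C:5]Cc1ccc(Br)cc1` the terminal carbon C8 carries a hydrogen, and its neighbour C5 carries a methylene group that leads to a benzene ring with bromine at the opposite position.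

Now the right side. The drawing of `C[C:9]1(C)[CH:8]=[C:5](Cc2ccc(Br)cc2)[N:7]=[N:4]1` holds a ring of five atoms. Read along the chain, they are C9, N4, N7, C5 and C8, and C8 is bonded back to C9, so the ring closes. The two methyl groups stay on C9, which now has four single bonds, and the methylene group stays on C5. This drawing carries no formal charges. The benzene ring and its bromine stand as they did on the left.

That much can be read from the structures. They leave open how high the climb stands and where the transition state lies, so let us walk from the reactant end toward the product end.

As drawn, from left to right, this step is a 1,3-dipolar cycloaddition of a diazo compound to an alkyne.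

The setting, unless another is named: electronic energy, B3LYP-D3(BJ)/def2-SVP, the gas phase, with a barrier measured from the complex of the two partners. The bond orders are of Wiberg's kind, in the IAO basis and the charges are IAO charges.

Where does the transition state lie? The transition state is reached at 29% of the stretch of the path in which the bonds change. Look at C9-C8 and N7-C5 there: at 29% of the stretch of the path in which the bonds change, the electronic energy at B3LYP-D3(BJ)/def2-SVP in the gas phase is 18.2 kcal/mol above the complex of the two partners, with C9-C8 at 2.24 Å (bond order 0.28), N7-C5 at 2.39 Å (0.22).

How far have the two forming bonds come by that point? The two forming bonds have made 24% of their change in bond order at the transition state, on average: by that measure (under 40% early, over 60% late) it is early; where it lies on the way, in per cent of the stretch, is another measure.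

How high is the climb to that point? The calculation gives a barrier of 18.2 kcal/mol in electronic energy above the complex of the two partners at B3LYP-D3(BJ)/def2-SVP in the gas phase. Beside it stands a barrier of 19.2 kcal/mol in electronic energy above the complex of the two partners at ωB97M-V/def2-TZVP//B3LYP-D3(BJ)/def2-SVP in the gas phase. The path runs in one stage.

Then take C9-C8 and N7-C5 again: at 76% of the stretch of the path in which the bonds change, the electronic energy at B3LYP-D3(BJ)/def2-SVP in the gas phase is 16.8 kcal/mol below the complex of the two partners, with C9-C8 at 1.69 Å (bond order 0.89), N7-C5 at 1.89 Å (0.75).

From the point at 76% of that stretch the energy has 31.5 kcal/mol yet to fall to the minimum at the product end of the path. The step has a -48.3 kcal/mol reaction energy in electronic energy between the minima at the two ends of the path at B3LYP-D3(BJ)/def2-SVP in the gas phase.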